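Bonds to sort out in `CC[C:1]#[N+:8][CH2-:5].COB(OC)[C:2]#[CH:3]>>CC[C:1]1=[N:8][CH2:5][C:2](B(OC)OC)=[CH:3]1`: C1-C3 forms and C5-C2 forms, and those two are the only new bonds between the partners. Nothing is cut outright. C1-N8 drops from a triple to a double bond, and C3-C2 drops from a triple to a double bond. C5-N8 is drawn single on both sides of the arrow.

Take the left partner. Its three-atom chain runs C1, N8, C5: C1 carries the ethyl group and is triply bonded to N8, N8 carries the formal plus charge, and C5 is a methylene end with the formal minus charge. C1 and C5, the two ends of that chain, are the atoms that pick up a new bond, and N8 in the middle gains none. The right partner is a terminal alkyne: C3 carries the hydrogen, and C2 carries the boron with its two methoxy groups. Those two carbons are the other pair of ends.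

Which end goes to which? The product as drawn answers that: C1 ends up on C3, the carbon with the hydrogen, and C5 ends up on C2, the carbon with the boron. The boron group therefore stands next to the methylene carbon in the product. Walk round the product ring: C1, N8, C5, C2, C3 and back to C1, five atoms. It has a double bond between C1 and N8 and another between C2 and C3, with C5 as the one saturated ring carbon between N8 and C2. The formal charges on N8 and C5 are gone, and the product is neutral as drawn. No bond to the ethyl group or to the boron group changes.

At the transition state the reacting atoms form a ring of five atoms, and C1-C3 and C5-C2 form in the same step. How high is the pass to that ring?

Energies are electronic, at B3LYP-D3(BJ)/def2-SVP; the barrier is counted from the complex of the two partners; each number in a solvent rests on single points at the gas-phase geometries and is set against the gas phase; 0.5 kcal/mol or less counts as about the same. For this step the calculation finds a barrier of 4.1 kcal/mol in the gas phase. For acetonitrile, the conductor-like model lowers the barrier by 0.4 kcal/mol; SMD raises it by 0.1 kcal/mol: both count as about the same as in the gas phase. For toluene, the conductor-like model lowers the barrier by 0.2 kcal/mol; SMD raises it by 0.2 kcal/mol: both count as about the same as in the gas phase. Acetonitrile and toluene leave the barrier about where the other does, 0.2 kcal/mol apart, both in the conductor-like model. The charges are IAO charges. The labelled atoms are C1, the carbon bearing the ethyl group; N8, the nitrogen bonded to it; C5, the methylene carbon on N8; and C2 and C3, the two alkyne carbons, with the boron on C2 and the hydrogen on C3; at them C1-C3 and C5-C2 form, C1-N8 and C3-C2 drop to double bonds, and C5-N8 is drawn single on both sides. Signs aside, the labelled atoms bear about as much charge at the transition state as at the reactant end of the path. In every 100 steps computed alike whose labelled atoms bear about as much charge, signs aside, at the transition state, acetonitrile in the conductor-like model lowers the barrier in 51, raises it in 16 and leaves it about the same in 33: this step belongs to the 33 with about the same barrier; in SMD acetonitrile leaves this step's barrier about the same.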